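The question is how high the barrier of the step `CO[C:5]1=[C:7](OC)[CH2:3][S:9](=O)(=O)[CH2:8]1>>CO[C:5]([C:7](OC)=[CH2:3])=[CH2:8].O=[S:9]=O` is, how long the two breaking bonds are at its saddle point, and where along the path that saddle point lies.

The step drawn here, read from left to right, is a cheletropic loss of sulfur dioxide from a 3-sulfolene to a diene.

The forecaster could see the structures, the bonds that change, the level, the medium and what was asked, but it could see no number of the calculation. The drawn ring has five members: C5, C7, C3, S9 and C8. S9 carries two oxygen atoms and is bonded to C3 and C8. C5 and C7 are joined by the ring double bond, and each bears a methoxy group. C3-S9 and C8-S9 break, and sulfur dioxide leaves. C3-C7 and C5-C8 each rise to a double bond, C7-C5 drops to a single bond, and C3 and C8 end as the terminal methylene carbons of the diene.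

The forecaster reasoned that the methoxy groups stood off the reacting carbons and would act only indirectly. It argued that as oxygen donors they should stabilise the developing diene. It also expected them to raise the energy of the starting alkene slightly through lone-pair repulsion with the oxygen-rich sulfone. Both effects should lower the barrier somewhat against an unsubstituted ring. The forecaster reasoned that a ring of this kind should lose the fragment only on heating, and it judged the barrier from that. The forecaster pictured a concerted extrusion with both carbon-sulfur bonds cleaving in one event. It reasoned that the two bonds were related by symmetry and expected them to be equally long at a synchronous saddle point. These bonds should be well stretched there but still interacting. It guessed one length for both from partial bonds in comparable synchronous fragmentations. It judged the saddle point central, weighing an endothermic step against bonds that would be stretched only in part.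

With the forecast laid out, the energies come next. Unless something else is named, an energy here is an electronic energy at ωB97M-V/def2-TZVP on geometries from B3LYP-D3(BJ)/def2-SVP in the gas phase, and a barrier is counted from the reactant at its lowest located minimum. For the energy balance of the step, the calculation arrives at an 8.8 kcal/mol reaction energy in electronic energy between the separate, relaxed molecules of the two sides at ωB97M-V/def2-TZVP//B3LYP-D3(BJ)/def2-SVP in the gas phase. The path has a single stage, and its crest carries a single imaginary frequency of 311i cm-1.

The climb to that crest is the next thing to settle. On the geometries optimised at B3LYP-D3(BJ)/def2-SVP, the saddle point's and those of the minima on both sides, the barrier in electronic energy above the reactant at its lowest located minimum in the gas phase comes to 19.6 kcal/mol at B3LYP-D3(BJ)/def2-SVP, 27.0 kcal/mol at M06-2X/6-311+G(d,p), 30.5 kcal/mol at M06-2X/def2-TZVP, 27.4 kcal/mol at ωB97X-D/6-311+G(d,p) and 32.2 kcal/mol at ωB97M-V/def2-TZVP. The blind forecast of 33.0 kcal/mol for the barrier in electronic energy above the reactant at its lowest located minimum at ωB97M-V/def2-TZVP//B3LYP-D3(BJ)/def2-SVP in the gas phase came out 0.8 kcal/mol too high, which counts as a hit. Turning to a surrounding medium, going from the gas phase to the SMD (solvation model based on density) continuum model of acetonitrile at B3LYP-D3(BJ)/def2-SVP, in electronic energy, lowers the barrier, counted from the reactant at its lowest located minimum, by 1.1 kcal/mol. For the second medium, going from the gas phase to the SMD (solvation model based on density) continuum model of toluene at B3LYP-D3(BJ)/def2-SVP, in electronic energy, moves the barrier, counted from the reactant at its lowest located minimum, by 0.3 kcal/mol, which counts as about the same.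

The ring bonds come next, one at a time. The calculation shows C3-S9 measuring 1.83 Å at the reactant end of the path and C3-S9 measuring 2.09 Å at the transition state. The forecast of 2.38 Å for C3-S9 came out 0.29 Å too long. On the other side of S9, the optimised structures have C8-S9 measuring 1.83 Å at the reactant end of the path and C8-S9 measuring 2.31 Å at the transition state. The forecast of 2.38 Å for C8-S9 came out 0.07 Å too long, which counts as a hit. C3-S9 at the transition state, 2.09 Å, is shorter than C8-S9, 2.31 Å.

The remaining question is where the saddle point sits along the path. Charges are IAO charges and bond orders are Wiberg bond orders in the IAO basis, at B3LYP-D3(BJ)/def2-SVP. The two breaking bonds stand at a bond order of 0.50 for C3-S9 at the transition state and a bond order of 0.36 for C8-S9. The carbon chain of the ring shows a bond order of 1.21 for C3-C7, a bond order of 1.31 for C5-C8 and a bond order of 1.37 for C7-C5. Computed charges put 1.94 e on S9 at the reactant end of the path and 1.58 e on S9 at the transition state. C3-S9 makes up 35% of the stretching of the two breaking bonds in the imaginary mode, and C8-S9 makes up 65% of the stretching of the two breaking bonds in the imaginary mode. C3-S9 has covered 37% of the way to its product bond order at the transition state, and C8-S9 has covered 53% of the way to its product bond order. The two breaking bonds have made 45% of their change in bond order on average. The blind forecast that the transition state would be central holds: the saddle point is central.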